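In `C=C[C:2]#[N+:3][O-:4].COC(=O)C1=CC(=O)[CH:6]=[CH:5]C1=O>>C=C[C:2]1=[N:3][O:4][C@H:5]2C(=O)C(C(=O)OC)=CC(=O)[C@@H:6]12` two bonds have to be made, C2-C6 and O4-C5, while C2-N3 drops to a double bond and C5-C6 drops to a single bond. The step drawn here, read from left to right, is a 1,3-dipolar cycloaddition of a nitrile oxide to an alkene.

One reactant is a nitrile oxide whose carbon, C2, is triply bonded to N3 and carries a vinyl group. N3 bears a formal positive charge and its neighbour O4 a formal negative charge, so the chain of C2, N3 and O4 has a carbon end and an oxygen end. The other reactant is a para-benzoquinone: a six-membered ring with two ketone carbonyl groups opposite each other and two carbon-carbon double bonds. One of these double bonds carries a methyl ester group on one carbon and a hydrogen on the other. The second, C5-C6, is the one that reacts; each of its carbons bears one hydrogen and is attached to a ring carbonyl carbon. The carbonyl group next to C5 is attached to the ester-bearing ring carbon, and the carbonyl group next to C6 is attached to the ring carbon that bears hydrogen. The vinyl group, the ester group, both ketone carbonyl groups and the ester-bearing ring double bond stand unchanged in the product. New there is a five-membered ring of C2, N3, O4, C5 and C6, an isoxazoline fused to the six-membered ring at C5 and C6. C2 now bears the vinyl group and a double bond to N3, the formal charges on N3 and O4 are gone, and C5 and C6 are stereocentres, each with its hydrogen.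

Gas phase, electronic energies, barriers from the separated molecules; the geometries come from B3LYP-D3(BJ)/def2-SVP. This step's barrier is 3.6 kcal/mol at B3LYP-D3(BJ)/def2-SVP and 8.3 kcal/mol at ωB97M-V/def2-TZVP: it moves by +4.7 kcal/mol. Over 1,453 steps of the class, computed alike, that change has a median of +4.9 kcal/mol; its middle eight tenths run from +3.8 kcal/mol to +5.7 kcal/mol: this step lies inside that span. In eight of ten or more of these steps the class's median, added to the barrier at B3LYP-D3(BJ)/def2-SVP, gave the barrier at ωB97M-V/def2-TZVP to within 1.1 kcal/mol: on a next step of the class computed alike allow for that much. For this step too the sum came within the allowance: 8.5 kcal/mol, 0.2 kcal/mol from its barrier at ωB97M-V/def2-TZVP.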